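`NC(=O)/[CH:5]=[CH:4]/[CH:1]=[CH:7]/CCCC[CH:8]=[CH2:2]`

Two bonds have to be made, C7-C8 and C5-C2, in this reaction: `NC(=O)/[CH:5]=[CH:4]/[CH:1]=[CH:7]/CCCC[CH:8]=[CH2:2]>>NC(=O)[C@@H:5]1[CH2:2][C@@H:8]2CCCC[C@@H:7]2[CH:1]=[CH:4]1`. Nothing is broken outright; C7-C1, C4-C5 and C8-C2 each drop to a single bond, and C1-C4 rises to a double bond. As drawn, from left to right, this step is an intramolecular Diels-Alder reaction. The product as drawn has two six-membered rings fused at C7-C8, with the amide group on C5 and the remaining double bond at C1-C4.

As a synthetic chemist, I want two things from a computation on this step: how high the barrier is, and how much energy the whole step releases. The saddle point and the minima on both sides were optimised at B3LYP-D3(BJ)/def2-SVP in the gas phase. At the saddle point the ring fusion is cis, and the carbonyl group on C5 is s-cis. Every other level below is a single point on those structures. A barrier I read in a paper is a barrier at some level. So what is the barrier at the level that found the structures, and how far does the number differ from level to level?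

Unless something else is named, an energy here is an electronic energy at B3LYP-D3(BJ)/def2-SVP in the gas phase and a barrier is counted from the reactant at its lowest located minimum. The calculation puts the step at a 25.7 kcal/mol barrier at B3LYP-D3(BJ)/def2-SVP in the gas phase, in electronic energy, above the reactant at its lowest located minimum. For the whole step there is a reaction energy of -38.1 kcal/mol at B3LYP-D3(BJ)/def2-SVP in the gas phase, in electronic energy, between the reactant and the product, each at its lowest located minimum.

Now the other levels, one functional after another. The first keeps the basis set and carries no dispersion term. That level returns a 33.9 kcal/mol barrier at B3LYP/def2-SVP//B3LYP-D3(BJ)/def2-SVP in the gas phase, in electronic energy, above the reactant at its lowest located minimum. Its figure for the whole step is a reaction energy of -29.8 kcal/mol at B3LYP/def2-SVP//B3LYP-D3(BJ)/def2-SVP in the gas phase, in electronic energy, between the reactant and the product, each at its lowest located minimum. At B3LYP-D3(BJ)/def2-SVP, in electronic energy, the D3(BJ) dispersion term lowers the barrier, counted from the reactant at its lowest located minimum, by 8.2 kcal/mol.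

Next, the same functional with another basis set. Here the step comes out with a 34.0 kcal/mol barrier at B3LYP/6-31G(d)//B3LYP-D3(BJ)/def2-SVP in the gas phase, in electronic energy, above the reactant at its lowest located minimum. Beside it stands a reaction energy of -28.9 kcal/mol at B3LYP/6-31G(d)//B3LYP-D3(BJ)/def2-SVP in the gas phase, in electronic energy, between the reactant and the product, each at its lowest located minimum. With B3LYP-D3(BJ)/def2-SVP as the reference, B3LYP/6-31G(d)//B3LYP-D3(BJ)/def2-SVP gives a barrier, counted from the reactant at its lowest located minimum, that is 8.3 kcal/mol higher, in electronic energy in the gas phase.

A second functional enters with two basis sets. The first pairing brings a 29.2 kcal/mol barrier at M06-2X/6-311+G(d,p)//B3LYP-D3(BJ)/def2-SVP in the gas phase, in electronic energy, above the reactant at its lowest located minimum. The whole step then has a reaction energy of -39.9 kcal/mol at M06-2X/6-311+G(d,p)//B3LYP-D3(BJ)/def2-SVP in the gas phase, in electronic energy, between the reactant and the product, each at its lowest located minimum. With B3LYP-D3(BJ)/def2-SVP as the reference, M06-2X/6-311+G(d,p)//B3LYP-D3(BJ)/def2-SVP gives a barrier, counted from the reactant at its lowest located minimum, that is 3.5 kcal/mol higher, in electronic energy in the gas phase.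

The second pairing brings a 30.7 kcal/mol barrier at M06-2X/def2-TZVP//B3LYP-D3(BJ)/def2-SVP in the gas phase, in electronic energy, above the reactant at its lowest located minimum. Its whole step has a reaction energy of -37.8 kcal/mol at M06-2X/def2-TZVP//B3LYP-D3(BJ)/def2-SVP in the gas phase, in electronic energy, between the reactant and the product, each at its lowest located minimum. With B3LYP-D3(BJ)/def2-SVP as the reference, M06-2X/def2-TZVP//B3LYP-D3(BJ)/def2-SVP gives a barrier, counted from the reactant at its lowest located minimum, that is 5.0 kcal/mol higher, in electronic energy in the gas phase.

One more functional remains, with one basis set. On the same structures it brings a 31.2 kcal/mol barrier at ωB97M-V/def2-TZVP//B3LYP-D3(BJ)/def2-SVP in the gas phase, in electronic energy, above the reactant at its lowest located minimum. The whole step there has a reaction energy of -40.6 kcal/mol at ωB97M-V/def2-TZVP//B3LYP-D3(BJ)/def2-SVP in the gas phase, in electronic energy, between the reactant and the product, each at its lowest located minimum. With B3LYP-D3(BJ)/def2-SVP as the reference, ωB97M-V/def2-TZVP//B3LYP-D3(BJ)/def2-SVP gives a barrier, counted from the reactant at its lowest located minimum, that is 5.5 kcal/mol higher, in electronic energy in the gas phase.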